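The ring in which the bonds change holds five atoms at the saddle point, and the reaction as drawn names them: `C/[CH:1]=[S+:7]/[O-:8].[CH2:4]=[CH2:5]>>C[C@@H:1]1[S:7][O:8][CH2:5][CH2:4]1`.

Where do the five come from? Three belong to `C/[CH:1]=[S+:7]/[O-:8]`: C1, which carries a methyl group and one hydrogen; S7, joined to C1 by a double bond and bearing a formal positive charge; and O8, joined to S7 by a single bond and bearing a formal negative charge. The other two belong to `[CH2:4]=[CH2:5]`: C4 and C5, two methylene ends joined by a double bond.

Which new bonds close the ring? The chain of C1, S7 and O8 has two ends, C1 and O8, and the two-carbon partner has two ends, C4 and C5. C1-C4 forms and O8-C5 forms, so each partner is bound to the other at both of its ends.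

What becomes of the double bonds? C1-S7 drops to a single bond, and C4-C5 drops to a single bond. S7-O8 is drawn single on both sides of the arrow. The formal charges on S7 and O8 are gone in the product as drawn.

What does the product look like? In `C[C@H:1]1[CH2:4][CH2:5][O:8][S:7]1` the ring as drawn runs from C1 to S7, on to O8, on to C5, on to C4 and back to C1, and it counts five atoms. Sulfur and oxygen stand next to each other in it, C1 keeps its methyl group and is a stereocentre, and every atom of both partners is still present.

How high is the pass from the two partners to this ring?

No structure was relaxed in a solvent: each number there rests on single points at the gas-phase geometries and is set against the gas phase; energies are electronic, at B3LYP-D3(BJ)/def2-SVP, the barrier counted from the complex of the two partners; 0.5 kcal/mol or less counts as about the same. The calculation gives this ring closure a barrier of 15.1 kcal/mol in the gas phase.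

With the conductor-like model, acetonitrile raises the barrier by 0.9 kcal/mol; toluene raises it by 0.5 kcal/mol: the second counts as about the same as in the gas phase. With SMD, acetonitrile lowers the barrier by 0.1 kcal/mol; toluene lowers it by 0.4 kcal/mol: both count as about the same as in the gas phase. For acetonitrile SMD leaves the barrier 1.0 kcal/mol below the conductor-like model's, the larger of the two gaps between the models.

Charges are IAO charges. As drawn, the labelled atoms are C1, S7 and O8 of the one partner and C4 and C5 of the other, and at them C1-C4 and O8-C5 form while C1-S7 and C4-C5 drop to single bonds. Signs aside, the labelled atoms bear 0.46 e less charge at the transition state than at the reactant end of the path. Take 100 steps computed alike whose labelled atoms bear over 0.10 e less charge, signs aside, at the transition state: acetonitrile in the conductor-like model lowers the barrier in 31 of them, leaves it about the same in 36 and raises it in 33; this step is among the 33 with the higher barrier; in SMD acetonitrile leaves this step's barrier about the same. The def2-SVP basis is too small for the bonds of oxidised sulfur. This step's gas-phase barrier is better taken from ωB97M-V/def2-TZVP, which on the same geometries gives 22.9 kcal/mol.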